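`CC(=O)c1ccc([C:5]#[N+:8][N-:10][CH:7]=[C:3](C)[CH3:2])cc1`

The bonds to make and to break are H2-C5 and H2-C2 respectively, and the drawing to read them from is `CC(=O)c1ccc([C:5]#[N+:8][N-:10][CH:7]=[C:3](C)[CH3:2])cc1>>CC(=O)c1ccc(/[CH:5]=[N:8]/[N:10]=[CH:7]\[C:3](C)=[CH2:2])cc1`. As drawn, from left to right, this step is a [1,6] shift of hydrogen from a methyl group, cis to the dipole on the far carbon of the vinyl group, to the nitrile carbon of an N-vinyl nitrile imine, giving an azine. This shift is one of two rival steps of this nitrile imine, and this calculation does not show it to beat the other, ring closure to a 4H-pyrazole.

The left-hand molecule is the nitrile imine, an open chain of C5, N8 and N10 with a formal plus charge on N8 and a formal minus charge on N10. C5 is the carbon end of that chain and holds no hydrogen. The vinyl group hangs from N10 through C7, with C3 as its far carbon, and C2 is a methyl carbon carrying H2 and two further hydrogens. Between C2 and C5 stand four atoms of the chain: C3, C7, N10 and N8. The right-hand molecule is the azine, neutral and without formal charges. In it C5 carries the former H2, and C2 is a methylene end. Bonds along the chain are drawn differently on the two sides as well. N8-C5 is a triple bond on the left and a double bond on the right. C7-N10 rises to a double bond. C3-C7 drops to a single bond. C2-C3 rises to a double bond. At the reacting carbon C5 sits a benzene ring, and that ring carries an acetyl group para to C5. C3 bears a second methyl group beside C2.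

Throughout this class one molecule becomes another; the level is B3LYP-D3(BJ)/def2-SVP in the gas phase, for geometries and harmonic frequencies too; both reaction energies are taken between the reactant and the product, each at its lowest located minimum, the reactant side's energy being taken off the product side's; for the free energies every species is an ideal gas at 1 atm and 298.15 K; the entropy term is minus the temperature times the change of entropy, product side less reactant side, a plus sign for entropy lost. A correction of +2.1 kcal/mol leads from this step's reaction energy of -19.2 kcal/mol in electronic energy to -17.1 kcal/mol in free energy. The entropy term, taken alone, is +1.7 kcal/mol: the number of molecules does not change, so translation stays and most of rotation too; the remaining +0.4 kcal/mol of the correction comes from zero-point energy and thermal enthalpy. Over 17,607 computed steps of every class in which one molecule becomes another (up to 26 non-hydrogen atoms), the corrections have their median at +0.1 kcal/mol; -1.6 kcal/mol to +3.1 kcal/mol holds four in five; a step of an unknown class can go by the rule by the count of molecules: its electronic reaction energy alone, with a margin of 3.0 kcal/mol. In this one class 99 steps are counted: median correction +1.4 kcal/mol, four fifths of them between +0.6 kcal/mol and +2.5 kcal/mol; the step told here stands inside that range. The reaction energy in free energy of a further step of this class is estimated as its electronic reaction energy plus 1.4 kcal/mol, the margin being 1.1 kcal/mol, which is that range's greatest distance from the median and holds at least four in five of the counted corrections; neither margin says how accurate a reaction energy is at this level: each measures the spread of the correction; 1.1 kcal/mol on a median correction of 1.4 kcal/mol: more than half: what the class adds for a further step is the direction of the correction more than a number. Here the rule by the count of molecules leaves -19.2 kcal/mol as it stands, and the calculation gives -17.1 kcal/mol: a gap of 2.1 kcal/mol, inside that rule's margin of 3.0 kcal/mol. The class's rule yields -19.2 kcal/mol plus 1.4 kcal/mol, that is -17.8 kcal/mol, and leaves 0.7 kcal/mol to the computed -17.1 kcal/mol: inside the class's margin of 1.1 kcal/mol; of the two the class's rule lands nearer. This step's electronic reaction energy is better taken from ωB97M-V/def2-TZVP, which on the same geometries gives -26.4 kcal/mol.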